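Student: What changes in the loss of carbon dioxide from this four-membered ring when the propyl group is replaced by a 4-bromophenyl group?

Tutor: Start with the two drawings, `CCC[C@H:1]1[CH2:4][C:5](=O)[O:2]1` and `O=[C:5]1[CH2:4][C@H:1](c2ccc(Br)cc2)[O:2]1`. Each is a ring of four atoms. C1 carries the varied group and one hydrogen, and it is bonded to O2 and to C4. C4 is a methylene carbon between C1 and C5, and C5 is the carbonyl carbon, bonded to O2. In the propyl member the group on C1 is a chain of three carbons; in the 4-bromophenyl member it is a benzene ring with bromine at the para position. The rest of the ring is identical in the two drawings.

Now read the step across, here for the propyl member: `CCC[C@H:1]1[CH2:4][C:5](=O)[O:2]1>>CCC[CH:1]=[CH2:4].O=[C:5]=[O:2]`. C4-C5 breaks and C1-O2 breaks. C4-C1 rises to a double bond, and O2-C5 rises to a double bond. The varied group therefore sits directly on a reacting atom, one that loses its bond to O2 and becomes part of the new double bond.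

That leaves several open questions. How high is the barrier in each member? At the transition state, which of the two breaking bonds has come further? What charge sits on C1, how evenly do the bonds change, and where does each step end?

Take the barrier to begin with. For all the energies here, energies are given in electronic energy at ωB97M-V/def2-TZVP//B3LYP-D3(BJ)/def2-SVP in the gas phase, unless something else is named, and a barrier is counted from the reactant at its lowest located minimum. For this pair, from the propyl member to the 4-bromophenyl member the barrier in electronic energy above the reactant at its lowest located minimum at ωB97M-V/def2-TZVP//B3LYP-D3(BJ)/def2-SVP in the gas phase goes down by 1.3 kcal/mol, from 40.5 kcal/mol to 39.2 kcal/mol.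

Next, look inside each transition state. The bond orders are of Wiberg's kind, in the IAO basis and the charges are IAO charges, at B3LYP-D3(BJ)/def2-SVP. The group stands on C1. The bond to ask about next is C1-O2, set against C4-C5. In the propyl member, C1-O2 is further along than C4-C5 at the transition state of the propyl member. In the 4-bromophenyl member, C1-O2 is further along than C4-C5 at the transition state of the 4-bromophenyl member.

How evenly do the two members change their bonds? The synchronicity at the transition state of the propyl member, 0.69, is larger than that at the transition state of the 4-bromophenyl member, 0.57.

At the atom that bears the group, the charge on C1 at the transition state of the 4-bromophenyl member, 0.08 e, is more negative than that at the transition state of the propyl member, 0.12 e. At the carbon that leaves with carbon dioxide, the calculation has 0.58 e on C5 at the transition state of the propyl member and 0.56 e on C5 at the transition state of the 4-bromophenyl member. For the remaining measures, the two members are about the same in the mean share of their change in bond order that the two breaking bonds have made, the charge on C4 and the charge on O2, all at the transition state.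

Where does the saddle point stand on the path? The transition state is central in both members.

And where does each step end? The reaction energy in electronic energy between the separate, relaxed molecules of the two sides at ωB97M-V/def2-TZVP//B3LYP-D3(BJ)/def2-SVP in the gas phase for the 4-bromophenyl member, -10.0 kcal/mol, is lower than that for the propyl member, -6.2 kcal/mol.

Turning back to the barrier, the barrier in electronic energy above the reactant at its lowest located minimum at B3LYP-D3(BJ)/def2-SVP in the gas phase for the propyl member, 36.0 kcal/mol, is higher than that for the 4-bromophenyl member, 32.0 kcal/mol.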